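I start with what is drawn. The methyl member is `C[c:1]1o[n:2](C)[c:7](=[O:5])[c:8]1C` and the hydrogen member is `C[c:8]1[cH:1]o[n:2](C)[c:7]1=[O:5]`. Both are five-membered rings. N2 carries a methyl group and sits between the ring oxygen and the carbonyl carbon C7. C8 carries a methyl group in both. C1 is bonded to the ring oxygen and to C8. The one change sits on C1 itself: a methyl group in one case, a hydrogen in the other.

Now the bonds. N2-C1 forms. N2-C7 breaks. That leaves a three-membered ring of C1, N2 and the oxygen, with a ketene chain hanging from C1, as in `C[c:1]1o[n:2](C)[c:7](=[O:5])[c:8]1C>>C[C@@:1]1([C:8](C)=[C:7]=[O:5])O[N:2]1C`. The reacting atoms form a ring of four. The varied group therefore stands on an atom that gains a bond.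

What would one expect from that? The forecaster reasoned that a methyl group on C1 should push electron density onto that carbon and should make it a poorer acceptor for the incoming nitrogen. It reasoned that C1 would become tetrahedral inside a tight three-membered ring. There a methyl group would press against the methyl group on nitrogen and against the ring oxygen. The forecaster judged that any stabilizing effect of the methyl group on C1 would be outweighed by these two factors. The forecaster expected the hydrogen member to have the lower barrier.

I need energies now, and one convention: unless something else is named, an energy here is an electronic energy at ωB97M-V/def2-TZVP on geometries from B3LYP-D3(BJ)/def2-SVP in the gas phase, and a barrier is counted from the minimum at the reactant end of the path. On which member lies where: the blind forecast that the hydrogen member would have the lower barrier does not hold: the barrier in electronic energy above the minimum at the reactant end of the path at ωB97M-V/def2-TZVP//B3LYP-D3(BJ)/def2-SVP in the gas phase for the hydrogen member, 84.2 kcal/mol, is higher than that for the methyl member, 81.8 kcal/mol. The calculation gives the difference directly: the barrier in electronic energy above the minimum at the reactant end of the path at ωB97M-V/def2-TZVP//B3LYP-D3(BJ)/def2-SVP in the gas phase of the methyl member lies 2.4 kcal/mol below that of the hydrogen member. On the size of the gap: the blind forecast of 2.5 kcal/mol for the gap by which the hydrogen member would lie below the other, both barriers taken in electronic energy above the minimum at the reactant end of the path at ωB97M-V/def2-TZVP//B3LYP-D3(BJ)/def2-SVP in the gas phase, came out 4.9 kcal/mol too large.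

Next I look at the two saddle points. The group stands on C1. I ask about N2-C1, then about N2-C7. In the calculation, N2-C7 at the transition state of the methyl member, 1.64 Å, is shorter than N2-C1, 1.69 Å. Likewise, N2-C7 at the transition state of the hydrogen member, 1.64 Å, is shorter than N2-C1, 1.68 Å. One definition is needed here: by bond order is meant the Wiberg bond order in the IAO basis, at B3LYP-D3(BJ)/def2-SVP. Side by side, the two members are about the same in the N2-C1 distance, the N2-C7 distance, the share of its change in bond order that N2-C1 has made and the share of its change in bond order that N2-C7 has made, all at the transition state. As for the position along the path, the transition state is central in both members.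

That leaves where the step ends. The calculation finds that the reaction energy in electronic energy between the minima at the two ends of the path at ωB97M-V/def2-TZVP//B3LYP-D3(BJ)/def2-SVP in the gas phase for the methyl member, 48.0 kcal/mol, is higher than that for the hydrogen member, 44.3 kcal/mol.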